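Start with the groups you can read off the drawing: `C[S@+:6]([CH2:2][C:1](C1OCCO1)=[CH2:9])[CH2-:3]>>C[S:6][CH2:3][CH2:9][C:1](C1OCCO1)=[CH2:2]`. What sits on sulfur? S6 carries a positive formal charge and three carbons: a methyl group, the methylene C2, and C3, a methylene carbon with a negative formal charge. And what stands next to C2? That is C1, which bears a five-membered ring with two oxygens and is double-bonded to the terminal methylene C9.

Which bonds change, then? C9-C3 forms and C2-S6 breaks. C1-C2 rises to a double bond, and C9-C1 drops to a single bond. In the product you find no formal charges, and sulfur still holds its methyl group and C3. The step drawn here, read from left to right, is a [2,3]-sigmatropic rearrangement of an allylic sulfonium or ammonium ylide. At the saddle point, the reacting atoms form a ring of five atoms: S6, C2, C1, C9 and C3.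

The saddle point and the minima on both sides were optimised at B3LYP-D3(BJ)/def2-SVP in the gas phase, and every other level you meet here is a single point on those geometries. So what happens to the barrier when you change the level? And how high is it at each one? What follows is electronic energy at B3LYP-D3(BJ)/def2-SVP in the gas phase, with each barrier counted from the reactant at its lowest located minimum, wherever nothing else is named.

Take the dispersion term: at B3LYP-D3(BJ)/def2-SVP, in electronic energy, the D3(BJ) dispersion term moves the barrier, counted from the reactant at its lowest located minimum, by 0.2 kcal/mol: the two values count as about the same. Now turn to the basis set: with B3LYP-D3(BJ)/def2-SVP as the reference, B3LYP-D3(BJ)/def2-TZVP//B3LYP-D3(BJ)/def2-SVP gives a barrier, counted from the reactant at its lowest located minimum, that is 1.2 kcal/mol higher, in electronic energy in the gas phase. What, then, are the barriers themselves? In the calculation, on the geometries optimised at B3LYP-D3(BJ)/def2-SVP, the saddle point's and those of the minima on both sides, the barrier in electronic energy above the reactant at its lowest located minimum in the gas phase comes to 3.4 kcal/mol at B3LYP-D3(BJ)/def2-SVP, 3.2 kcal/mol at B3LYP/def2-SVP and 4.6 kcal/mol at B3LYP-D3(BJ)/def2-TZVP.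

Now the reaction energies, in the same order of levels. For the step as drawn, the calculation arrives at a reaction energy that comes to -54.9 kcal/mol in electronic energy between the reactant and the product, each at its lowest located minimum at B3LYP-D3(BJ)/def2-SVP in the gas phase. Beside it stands a reaction energy that comes to -55.9 kcal/mol in electronic energy between the reactant and the product, each at its lowest located minimum at B3LYP/def2-SVP//B3LYP-D3(BJ)/def2-SVP in the gas phase. The third computed value is a reaction energy that comes to -48.2 kcal/mol in electronic energy between the reactant and the product, each at its lowest located minimum at B3LYP-D3(BJ)/def2-TZVP//B3LYP-D3(BJ)/def2-SVP in the gas phase.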